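Notes to self on one step. On `CC(C)[C:1](=O)[O:9]/[CH:6]=[N:2]/C>>CC(C)[C:1](=O)[N:2](C)[CH:6]=[O:9]` the forecaster reasoned that the acyl group on O9 would walk over to N2.

The step drawn here, read from left to right, is a Mumm rearrangement.

Reading the drawing first. On the left, C1 carries the isopropyl group and a carbonyl oxygen, and its third link goes to O9. O9 is joined to C6, C6 carries one hydrogen, and C6 is double-bonded to N2, which bears a methyl group. On the right, N2 carries three groups: the methyl group, the acyl carbon C1 and C6. O9 now sits on C6 as a carbonyl oxygen. So N2-C1 forms and O9-C1 breaks. Along the chain, C6-N2 drops to a single bond and C6-O9 rises to a double bond.

Now the forecaster's route to a barrier. It expected the lone pair on N2 to lie on the same side as O9, within reach of C1. The forecaster pictured N2 attacking C1 while O9 let go. It assumed that C1, O9, C6 and N2 would close into one small ring at the transition state. Such a ring should cost energy. The nitrogen should be only a weak nucleophile, and the isopropyl group should raise the barrier slightly. Against all this stood the driving force. The forecaster argued that two carbonyl groups sharing the nitrogen lone pair would make the product much more stable, which should keep the barrier from being prohibitive. The forecaster judged these pulls against each other and wrote down a number.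

For the geometry, the two changing bonds were expected to be of comparable length, with N2-C1 somewhat longer. A strongly downhill step with symmetric-looking bond changes should put the transition state near the middle of the path.

Now the calculation. The path has a single stage, and its saddle point has a single imaginary frequency of 356i cm-1.

Energies next. Convention for these notes: unless something else is named, an energy here is a free energy (low modes after Grimme, 1 M) at ωB97M-V/def2-TZVP on geometries from B3LYP-D3(BJ)/def2-SVP in the gas phase, and a barrier is counted from the minimum at the reactant end of the path. In the calculation the step has a barrier in free energy (low modes after Grimme, 1 M) above the minimum at the reactant end of the path at ωB97M-V/def2-TZVP//B3LYP-D3(BJ)/def2-SVP in the gas phase that comes to 19.1 kcal/mol. The blind forecast of 30.0 kcal/mol for the barrier in free energy (low modes after Grimme, 1 M) above the minimum at the reactant end of the path at ωB97M-V/def2-TZVP//B3LYP-D3(BJ)/def2-SVP in the gas phase came out 10.9 kcal/mol too high. Across the whole step comes a reaction energy of -17.4 kcal/mol in free energy (low modes after Grimme, 1 M) between the minima at the two ends of the path at ωB97M-V/def2-TZVP//B3LYP-D3(BJ)/def2-SVP in the gas phase.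

Then the geometry, one bond at a time. The bond that breaks starts with an O9-C1 distance of 1.40 Å at the reactant end of the path. The optimised saddle point has an O9-C1 distance of 1.81 Å at the transition state. The forecast of 1.80 Å for O9-C1 came out 0.01 Å too short, which counts as a hit. For the bond that forms, the computed structures give an N2-C1 distance of 1.42 Å at the product end of the path, and the saddle point has an N2-C1 distance of 1.94 Å at the transition state. The forecast of 1.90 Å for N2-C1 came out 0.04 Å too short, which counts as a hit.

One more convention before going on: by bond order is meant the Wiberg bond order in the IAO basis, by charge the IAO charge, at B3LYP-D3(BJ)/def2-SVP. What do the bonds look like at the saddle point? The two main ones carry a bond order of 0.40 for N2-C1 at the transition state and a bond order of 0.44 for O9-C1. The chain through C6 has a bond order of 1.34 for C6-O9 and a bond order of 1.59 for C6-N2. Charges go beside their starting values: O9 moves from -0.32 e on O9 at the reactant end of the path to -0.44 e on O9 at the transition state.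

How far have the bonds come? N2-C1 stands at 37% of its change in bond order, and O9-C1 stands at 54% of its change in bond order. On average the two forming and breaking bonds stand at 46% of their change in bond order, with a synchronicity of 0.81 at the transition state. As to the place of the saddle point on the path, the blind forecast that the transition state would be central holds: the saddle point is central.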